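`O=[C:6]=[CH:2]Cl.CC(C)(C)C[CH:1]=[O:9]`

Bonds to make: C2-C1 and C6-O9. C2-C6 drops to a single bond, and C1-O9 drops to a single bond. The two molecules are `O=[C:6]=[CH:2]Cl`, where C2 carries the chlorine and C6 the doubly bonded oxygen, and the aldehyde `CC(C)(C)C[CH:1]=[O:9]`, where C1 carries the chain ending in a tert-butyl group. The drawn product `CC(C)(C)C[C@@H:1]1[O:9][C:6](=O)[C@H:2]1Cl` has a four-membered ring of C1, C2, C6 and O9, with the chlorine on C2 and a carbonyl oxygen on C6.

The saddle point of this step and the minima on both sides were optimised at B3LYP-D3(BJ)/def2-SVP, the geometry's own level; every other level in these notes is a single point on those geometries. Barriers are counted from the separated molecules; unless something else is named they are given in electronic energy, in the gas phase, at B3LYP-D3(BJ)/def2-SVP. What happens to the barrier of this one saddle point on going to B3LYP-D3(BJ)/def2-TZVP? And on going to PBE0-D3(BJ)/def2-TZVP? How high is it at each, and what becomes of the reaction energy?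

Basis set step to begin with: in the calculation, set against B3LYP-D3(BJ)/def2-SVP, B3LYP-D3(BJ)/def2-TZVP//B3LYP-D3(BJ)/def2-SVP raises the barrier, counted from the separated molecules, by 2.5 kcal/mol, both in electronic energy in the gas phase. Next comes the level that carries a different name in both parts, functional and basis set: computed on the same structures, set against B3LYP-D3(BJ)/def2-SVP, PBE0-D3(BJ)/def2-TZVP//B3LYP-D3(BJ)/def2-SVP moves the barrier, counted from the separated molecules, by 0.8 kcal/mol, which counts as about the same, both in electronic energy in the gas phase.

Now the heights themselves, in the same order of levels, starting from the geometry's own. Computed for this saddle point, the barrier in electronic energy above the separated molecules in the gas phase, always with the saddle point and the minima on both sides as optimised at B3LYP-D3(BJ)/def2-SVP, comes to 10.8 kcal/mol at B3LYP-D3(BJ)/def2-SVP, 13.3 kcal/mol at B3LYP-D3(BJ)/def2-TZVP and 10.0 kcal/mol at PBE0-D3(BJ)/def2-TZVP.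

Then the step as a whole, from the two separate molecules to the ring. The calculation has a -39.2 kcal/mol reaction energy in electronic energy between the separate, relaxed molecules of the two sides at B3LYP-D3(BJ)/def2-SVP in the gas phase. Next stands a -32.8 kcal/mol reaction energy in electronic energy between the separate, relaxed molecules of the two sides at B3LYP-D3(BJ)/def2-TZVP//B3LYP-D3(BJ)/def2-SVP in the gas phase. The third entry is a -42.3 kcal/mol reaction energy in electronic energy between the separate, relaxed molecules of the two sides at PBE0-D3(BJ)/def2-TZVP//B3LYP-D3(BJ)/def2-SVP in the gas phase.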